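Look at what sits on the reacting atoms in this reaction: `C(N1CCN(CC1)c1ccc(OC)cc1)Cn1c(c(N)[c:7]([CH:9]=[CH2:2])c(C)n1)=O.C[CH:8]C>>c1c(ccc(N2CCN(CCn3c(=O)c([c:7](c(C)n3)[CH:9][CH2:2][CH:8](C)C)N)CC2)c1)OC`. On the left, C2 is a methylene end that carries two hydrogens and is double-bonded to C9. C9 carries one hydrogen and is bonded to C7, a ring carbon. The two ring neighbours of C7 bear a methyl group and an amino group. That ring has six atoms, two of them nitrogen, and a carbonyl group sits in it. The other partner is the isopropyl radical, and its C8 carries two methyl groups and one hydrogen.

Which bonds change as drawn? C2-C8 forms and C2-C9 becomes a single bond. In the product, C9 is the radical carbon, bonded to C2 and C7 and carrying one hydrogen. The step is an attack of a carbon radical at the methylene carbon of a vinyl arene.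

How high is the barrier of this step? And what happens to that height when you change the kind of energy, or the zero of the count?

Before any energy, settle the terms: the measure is gas-phase electronic energy, from the separated molecules, where nothing else is named. OrbMol v2 (a neural network potential) yielded geometries and energies.

How high, then? This step has a barrier of 2.4 kcal/mol, in electronic energy, above the separate molecules. The barrier comes from one initial conformer.

Now leave the bare electronic energy: in free energy (1 atm, 298 K, low modes treated after Grimme), the barrier from the separated molecules is 15.5 kcal/mol higher than in electronic energy. You now read a barrier of 17.9 kcal/mol, in free energy, above the isolated molecules. What is that treatment of low modes? It gives each vibration an entropy between that of a spring-like oscillator and that of a free rotor, closer to the rotor the softer the vibration.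

From where is the barrier counted? So far the zero has lain at the separate molecules. For two partners there is a second zero as well, and from the complex of the two partners the electronic barrier is 6.6 kcal/mol higher than from the isolated molecules. The step then shows a barrier of 9.0 kcal/mol, in electronic energy, above the complex of both partners. The same saddle point, in the other kind of energy, shows a barrier of 11.4 kcal/mol, in free energy, above the complex of the two partners.

Where does the step lead? The step has a reaction energy of -29.2 kcal/mol, in electronic energy, from the first minimum to the last (counted from the reactants' complex, not from the separate molecules). The potential stands in for ωB97M-V/def2-TZVPD. A shift fitted to DFT on like steps raised the energy of the separated reactants by four tenths of a kcal/mol.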